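`[H]/N=[C:9](\[C:6](C)=O)[CH:7]=[CH2:3]`

Bonds to make and break: C6-C3 and C6-C9, in `[H]/N=[C:9](\[C:6](C)=O)[CH:7]=[CH2:3]>>C[C:6](=O)[CH2:3][CH:7]=[C:9]=N`. The steps of one class all share one pattern of changing bonds between the same elements; in this step a carbon-carbon bond forms, a carbon-carbon bond breaks, a carbon-carbon single bond becomes a double bond and a carbon-carbon double bond becomes a single bond; the members are steps that start from one molecule, taken from two public data sets and computed anew. Of a structure only the changing bonds, and which of them have an atom in common, decide on membership; 10 non-hydrogen atoms is the largest member's size. The reactant is an open chain centred on C9. C9 has three neighbours: a nitrogen, double-bonded and carrying one hydrogen; the ketone carbon C6; and C7. C6 bears a doubly bonded oxygen and a methyl group: an acetyl group on C9. C7 bears one hydrogen and is double-bonded to C3, a terminal methylene carbon with two hydrogens. C6 and C3 stand apart in the reactant, with C9 and C7 between them on the chain. C6-C9 breaks and C6-C3 forms, and the acetyl group is then attached at C3. C9-C7 rises to a double bond and C7-C3 drops to a single bond. At the saddle point the reacting atoms C6, C3, C7 and C9 form a ring of four atoms. New in the product is a cumulated chain end: C9 now bears only C7 and the nitrogen, double-bonded to each, while C3 bears two hydrogens, C6 and C7. Measured from the minimum at the reactant end of the path, the two barriers share one level, B3LYP-D3(BJ)/def2-SVP, which also gave geometries and harmonic frequencies; the gas counts as ideal, 1 atm, 298.15 K; in this class one molecule passes through the saddle point. To reach a free energy of activation the electronic barrier is corrected for zero-point energy, for thermal enthalpy and, through minus the temperature times its change, for entropy. This step's barrier is 73.1 kcal/mol in electronic energy and 71.7 kcal/mol in free energy: a correction of -1.4 kcal/mol. Over 812 counted steps of the class: a median correction of -2.1 kcal/mol, -3.8 kcal/mol to -0.1 kcal/mol for four in five; this step's correction lies inside that range. With only the electronic barrier of a further step in hand: take off 2.1 kcal/mol, keep 2.0 kcal/mol as margin; at least four of five counted steps lay inside. Applied here the rule yields 71.0 kcal/mol, the calculation 71.7 kcal/mol; that leaves 0.7 kcal/mol, which is inside the margin.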